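How far does the barrier of this step differ from one level of theory to the next?

Two bonds are at stake, one to make and one to break, in `CCC[C:1](CCC)=[N+:9](C)[BH3-:3]>>CCC[CH:1](CCC)[N:9](C)[BH2:3]`: H3-C1 forms and B3-H3 breaks. H3 sits on B3 in the reactant and on C1 in the product. C1 carries two propyl chains, and N9 carries a methyl group and B3. In the reactant, N9 bears the positive formal charge and B3 the negative one. On the product side both formal charges are gone, and C1-N9 drops to a single bond. As drawn, from left to right, this step is a hydride shift from boron to carbon in the Lewis adduct of a borane and an imine. The step starts from the Lewis adduct of the borane and the imine, and the B-N bond stays; the saddle point and the path are computed here for that adduct alone, in the gas phase.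

The saddle point and the minima on both sides were optimised at B3LYP-D3(BJ)/def2-SVP, and every other level is a single point on those geometries. Two things are open. How high is the saddle point above the reactant at each level? And how far does the number shift on going from the geometry's own level to another one? A word on the energies: unless the sentence names something else, read every energy as electronic energy at B3LYP-D3(BJ)/def2-SVP in the gas phase and every barrier as measured from the reactant at its lowest located minimum.

Take the shifts before the barriers, starting with the dispersion term: at B3LYP-D3(BJ)/def2-SVP, in electronic energy, the D3(BJ) dispersion term moves the barrier, counted from the reactant at its lowest located minimum, by 0.4 kcal/mol: the two values count as about the same. A second basis set comes next: from B3LYP-D3(BJ)/def2-SVP to B3LYP-D3(BJ)/6-31G(d)//B3LYP-D3(BJ)/def2-SVP the barrier, counted from the reactant at its lowest located minimum, moves by 0.3 kcal/mol: the two values count as about the same; both barriers are in electronic energy in the gas phase. Then comes a different functional, on two basis sets. On the first of them, from B3LYP-D3(BJ)/def2-SVP to M06-2X/6-311+G(d,p)//B3LYP-D3(BJ)/def2-SVP the barrier, counted from the reactant at its lowest located minimum, falls by 2.2 kcal/mol; both barriers are in electronic energy in the gas phase. On the second, from B3LYP-D3(BJ)/def2-SVP to M06-2X/def2-TZVP//B3LYP-D3(BJ)/def2-SVP the barrier, counted from the reactant at its lowest located minimum, falls by 1.6 kcal/mol; both barriers are in electronic energy in the gas phase. One further functional remains: from B3LYP-D3(BJ)/def2-SVP to ωB97X-D/6-311+G(d,p)//B3LYP-D3(BJ)/def2-SVP the barrier, counted from the reactant at its lowest located minimum, falls by 1.7 kcal/mol; both barriers are in electronic energy in the gas phase.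

How high, then, is the saddle point at each of these levels? With the saddle point and the minima on both sides kept as optimised at B3LYP-D3(BJ)/def2-SVP, the barrier in electronic energy above the reactant at its lowest located minimum in the gas phase comes to 28.2 kcal/mol at B3LYP-D3(BJ)/def2-SVP, 28.6 kcal/mol at B3LYP/def2-SVP, 28.5 kcal/mol at B3LYP-D3(BJ)/6-31G(d), 26.0 kcal/mol at M06-2X/6-311+G(d,p), 26.6 kcal/mol at M06-2X/def2-TZVP and 26.5 kcal/mol at ωB97X-D/6-311+G(d,p).

The same structures also carry the energy of the whole step, from reactant to product. At the geometry's own level, the step has a -23.3 kcal/mol reaction energy at B3LYP-D3(BJ)/def2-SVP in the gas phase, in electronic energy, between the reactant and the product, each at its lowest located minimum. Beside it stand a -23.2 kcal/mol reaction energy at B3LYP/def2-SVP//B3LYP-D3(BJ)/def2-SVP in the gas phase, in electronic energy, between the reactant and the product, each at its lowest located minimum and a -22.2 kcal/mol reaction energy at B3LYP-D3(BJ)/6-31G(d)//B3LYP-D3(BJ)/def2-SVP in the gas phase, in electronic energy, between the reactant and the product, each at its lowest located minimum. The next pair is a -25.1 kcal/mol reaction energy at M06-2X/6-311+G(d,p)//B3LYP-D3(BJ)/def2-SVP in the gas phase, in electronic energy, between the reactant and the product, each at its lowest located minimum and a -24.0 kcal/mol reaction energy at M06-2X/def2-TZVP//B3LYP-D3(BJ)/def2-SVP in the gas phase, in electronic energy, between the reactant and the product, each at its lowest located minimum. The series closes with a -24.8 kcal/mol reaction energy at ωB97X-D/6-311+G(d,p)//B3LYP-D3(BJ)/def2-SVP in the gas phase, in electronic energy, between the reactant and the product, each at its lowest located minimum.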